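`C[c:2]1[cH:6][cH:7]c(=O)o[cH:3]1.CC(C)(C)[C:4]#[CH:5]`

The question: what does replacing the tert-butyl group on C4 of the alkyne by a dimethoxyboryl group do to the step in which that alkyne adds across the ring of `C[c:2]1[cH:6][cH:7]c(=O)o[cH:3]1`?

Start from the drawn structures. The ring partner is identical in both reactions: a methyl group stands on C2, C3 carries the ring oxygen, and C7 is bonded to the carbonyl carbon. The two alkynes are `[CH:5]#[C:4]C(C)(C)C` and `[CH:5]#[C:4]B(OC)OC`. In each, C5 is the terminal carbon and C4 holds the group that varies. Two bonds form, C7-C5 and C3-C4, and they lead to `C[C:2]1=[CH:6][C@@H:7]2[CH:5]=[C:4](C(C)(C)C)[C@H:3]1OC2=O` and `COB(OC)[C:4]1=[CH:5][C@@H:7]2[CH:6]=[C:2](C)[C@H:3]1OC2=O`. The varied group therefore sits directly on an atom that gains a bond, and C5, the other reacting alkyne carbon, is its neighbour.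

What does this one exchange do to the barrier? The level is ωB97M-V/def2-TZVP//B3LYP-D3(BJ)/def2-SVP in the gas phase and the energies are given in electronic energy, unless something else is named; a barrier is counted from the separated molecules. In the calculation, going from the tert-butyl member to the dimethoxyboryl member lowers the barrier in electronic energy above the separated molecules at ωB97M-V/def2-TZVP//B3LYP-D3(BJ)/def2-SVP in the gas phase by 4.7 kcal/mol, from 23.7 kcal/mol to 19.0 kcal/mol.

What do the two transition states look like? The bond orders are of Wiberg's kind, in the IAO basis, at B3LYP-D3(BJ)/def2-SVP. C3-C4 joins the carbon carrying the group to the ring carbon carrying the ring oxygen, and this is the bond to examine at the start. How far has it come in each member? The two members are about the same in the mean share of their change in bond order that the two forming bonds have made and the share of its change in bond order that C3-C4 has made, all at the transition state.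

The other new bond, C7-C5, ends on the neighbour of C4. Does the exchange on C4 reach this bond as well? The share of its change in bond order that C7-C5 has made at the transition state of the dimethoxyboryl member, 42%, is larger than that at the transition state of the tert-butyl member, 33%.

How do the two new bonds stand against each other in the member with the tert-butyl group? C7-C5 and C3-C4 are about equally far along at the transition state of the tert-butyl member. How evenly do the bonds change in each member? The synchronicity at the transition state of the tert-butyl member, 0.99, is larger than that at the transition state of the dimethoxyboryl member, 0.85. And where do the saddle points stand on the path? The transition state is early in both members.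

Where does the step end? As computed, the reaction energy in electronic energy between the separate, relaxed molecules of the two sides at ωB97M-V/def2-TZVP//B3LYP-D3(BJ)/def2-SVP in the gas phase for the dimethoxyboryl member, -37.0 kcal/mol, is higher than that for the tert-butyl member, -41.2 kcal/mol.

The calculation also holds a second pair of barriers, and the barrier in electronic energy above the separated molecules at B3LYP-D3(BJ)/def2-SVP in the gas phase for the dimethoxyboryl member, 14.0 kcal/mol, is lower than that for the tert-butyl member, 19.7 kcal/mol.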